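Which groups sit on the reacting atoms of `C[C:2](=[O:1])/[CH:9]=[C:5](/Br)[CH3:7]>>C/[C:2]([OH:1])=[CH:9]/[C:5](Br)=[CH2:7]`? C2 carries a methyl group and the carbonyl oxygen O1. C5 carries a bromine atom and the methyl carbon C7, and C7 holds H7. C9, between C2 and C5, carries one hydrogen.

The step drawn here, read from left to right, is a [1,5] sigmatropic shift of hydrogen from a methyl group, cis to the carbonyl group, to the oxygen of an enone or enal, giving a dienol.

What are the two molecules? The reactant is an enone with bromine on C5. The product is a dienol, with a hydroxyl group on C2 and a methylene end at C7.

Which bonds change? H7 passes from C7 to O1: H7-C7 breaks and H7-O1 forms. Along the chain, C7-C5 rises to a double bond, C5-C9 drops to a single bond, C9-C2 rises to a double bond and C2-O1 drops to a single bond.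

A barrier is counted from the reactant at its lowest located minimum; every structure stays as optimised in the gas phase; a solvent model changes the energy alone; all barriers rest on electronic energies from B3LYP-D3(BJ)/def2-SVP.

For this step the calculation gives a barrier of 27.0 kcal/mol in the gas phase and of 28.0 kcal/mol in a conductor-like polarizable continuum model of acetonitrile: a change of +1.0 kcal/mol.

Taking the 169 counted steps of the class together, this change of medium moves the barrier by +1.1 kcal/mol in the median; +0.7 kcal/mol to +1.5 kcal/mol covers eight of ten steps; this step, itself counted, lies within that span.

Turning to a further step of this class, the barrier in the conductor-like model of acetonitrile is estimated as the one in the gas phase plus 1.1 kcal/mol, the margin being 0.4 kcal/mol, the span's greatest distance from the median; that margin is on the change of medium alone.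

Carried out on this step, the rule gives 27.0 kcal/mol plus 1.1 kcal/mol, that is 28.1 kcal/mol, while the conductor-like model of acetonitrile gives 28.0 kcal/mol, and that leaves 0.1 kcal/mol, inside the margin; had nothing been added, 1.0 kcal/mol would lie between the two.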